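Question: which bonds change in the step `C[C:4]1=[CH:8][C@@:3]2(C3OCCO3)[N:11]=[N:9][C@@H:7]1[N:1]=[N:10]2>>C[c:4]1[cH:7][n:9][n:11][c:3](C2OCCO2)[cH:8]1.[N:10]#[N:1]`, and how does this step stand in its class?

C3 carries a dioxolane ring, joined through the carbon between its two oxygens, and has no hydrogen; C7, the opposite bridgehead, carries one hydrogen. C4, bonded to C7, carries a methyl group, and C8, bonded to C3, carries one hydrogen. As drawn, from left to right, this step is a retro-Diels-Alder loss of dinitrogen from the bicyclic adduct of an azine and an alkyne.

In the reactant, C3 and C7 are linked by three bridges of two atoms each: N10 and N1, N11 and N9, C8 and C4, each pair drawn with a double bond. The product side holds two molecules: dinitrogen, made of N1 and N10, and a pyridazine whose six-membered ring runs C3, N11, N9, C7, C4, C8, with the methyl group on C4 and the dioxolane ring on C3. C7-N1 and N10-C3 break, and N1 and N10 leave C7 and C3. No atom pair is newly joined on the product side. N1-N10, double in the reactant, is the triple bond of dinitrogen. C7-N9, C7-C4, C3-N11 and C3-C8, single in the reactant, gain double-bond character. N11-N9 and C4-C8, double in the reactant, drop to aromatic ring bonds.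

A reaction energy is the difference between the separate, relaxed molecules of the two sides; the two levels differ in how the energy is computed, not in the structures: the geometries are those of B3LYP-D3(BJ)/def2-SVP; electronic energies in the gas phase are used throughout. At B3LYP/def2-SVP this step's reaction energy is -65.0 kcal/mol; at B3LYP-D3(BJ)/def2-SVP it is -59.1 kcal/mol: a shift of +5.9 kcal/mol. Among the 54 steps counted for this class, the shift has its median at +5.2 kcal/mol; +5.0 kcal/mol to +5.4 kcal/mol holds eight of ten; this step, one of those counted, lies over that span. As to a further step of the class, the reaction energy at B3LYP-D3(BJ)/def2-SVP is estimated as the one at B3LYP/def2-SVP plus 5.2 kcal/mol, with a margin of 0.2 kcal/mol, as far as that span reaches from the median; it is the shift's spread that the margin measures: how near either level comes to the true value is another matter. Worked on this step, -65.0 kcal/mol plus 5.2 kcal/mol makes -59.8 kcal/mol, against -59.1 kcal/mol at B3LYP-D3(BJ)/def2-SVP; the two values lie 0.7 kcal/mol apart, outside the margin; taken over unchanged, the value at B3LYP/def2-SVP would lie 5.9 kcal/mol from the one at B3LYP-D3(BJ)/def2-SVP.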